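What sits on the reacting atoms? The reactants are formaldehyde, `[O:3]=[CH2:6]`, and ethylhydrazine, `N[NH:5][CH2:2][CH3:1]`. In the carbonyl partner C6 is double-bonded to O3 and carries two hydrogens. In the hydrazine N5 bears H5, an amino group and the methylene carbon C2, and C2 holds the methyl carbon C1. The products are ethanol, `[OH:3][CH2:6][CH3:1]`, and a hydrazone, `N[N:5]=[CH2:2]`.

Which bonds have to change? C6-C1 forms and O3-H5 forms, so the carbonyl partner takes up both a methyl group and a hydrogen. C1-C2 breaks and H5-N5 breaks. C2-N5 rises to a double bond, and C6-O3 drops to a single bond. The six reacting atoms C1, C2, N5, H5, O3 and C6 make up a ring at the saddle point.

What would one expect from the structures alone? The forecaster reasoned that a hydrogen between two centres could bond to both partners at once with its one orbital. A methyl carbon, it reasoned, would overlap poorly with the old and the new partner at once. The forecaster therefore expected the carbon-carbon bond to be given up largely unpaid, and it expected a barrier raised by that. The forecaster thought the amino group on N5 and the carbonyl oxygen would help somewhat, but it expected that neither could rescue the methyl transfer. The hydrogen transfer should then be the easier motion, so O3-H5 was expected to be further along than C6-C1. The forecaster pictured H5 roughly in the middle between N5 and O3, and it expected C6-C1 to remain long.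

How long are the four bonds at the saddle point? The calculation gives lengths of 2.15 Å for C6-C1 and 1.49 Å for O3-H5 and 2.37 Å for C1-C2 and 1.08 Å for H5-N5 at the transition state. On the carbon-carbon distance, the forecast of 2.15 Å for C6-C1 came out exactly right, which counts as a hit. On the distance from oxygen to hydrogen, the forecast of 1.25 Å for O3-H5 came out 0.24 Å too short.

How far has each bond come? A word on the yardstick: the charges are IAO charges and the bond orders are of Wiberg's kind, in the IAO basis, at B3LYP-D3(BJ)/def2-SVP on the data set's geometries. For the two forming bonds, C6-C1 has made 48% of its change in bond order at the transition state, and O3-H5 has made 23% of its change in bond order. For the two breaking bonds, C1-C2 has made 69% of its change in bond order, and H5-N5 has made 25% of its change in bond order. On the two forming bonds set against each other: the blind forecast that O3-H5 would be further along than C6-C1 at the transition state does not hold: at the transition state, C6-C1 is further along than O3-H5. Within the methyl transfer itself, at the transition state, C1-C2 is further along than C6-C1.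

What do the two bonds of changing order show? The calculation gives a bond order of 1.54 for C2-N5 at the transition state and a bond order of 1.47 for C6-O3.

Where does the charge lie on the methyl carbon held between its two partners? The calculation puts -0.57 e on C1, next to -0.06 e on C2 and 0.06 e on C6.

Which side does the saddle point look like? Over the whole ring, on average the four forming and breaking bonds stand at 41% of their change in bond order, and the transition state is central.

How high is the barrier? The convention comes before the number: unless something else is named, an energy here is an electronic energy at B3LYP-D3/TZVP in the gas phase, and a barrier is counted from the separate reactants, each as the data set optimised it on its own. The energies are the RGD1 data set's own, at B3LYP-D3/TZVP; the set assigned the saddle point to this reaction with a trained classifier and reports no path followed from it at a DFT level; bond orders and charges are ours, at B3LYP-D3(BJ)/def2-SVP on the data set's geometries. The calculation gives a barrier of 58.3 kcal/mol in electronic energy at B3LYP-D3/TZVP in the gas phase (above the separate reactants, each as the data set optimised it on its own). On the height, the blind forecast of 65.0 kcal/mol for the barrier in electronic energy at B3LYP-D3/TZVP in the gas phase (above the separate reactants, each as the data set optimised it on its own) came out 6.7 kcal/mol too high.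

How do the two sides compare? The calculation gives a reaction energy of -5.3 kcal/mol in electronic energy at B3LYP-D3/TZVP in the gas phase (between the molecules of the two sides, each as the data set optimised it on its own). For the way back from ethanol and the hydrazone it gives a reverse barrier of 63.6 kcal/mol in electronic energy at B3LYP-D3/TZVP in the gas phase (above the separate products, each as the data set optimised it on its own). A second calculation, at the more reliable ωB97M-V/def2-TZVP//B3LYP-D3(BJ)/def2-SVP and with each molecule at its lowest located minimum, gives this step a forward barrier of 65.7 kcal/mol.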